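Which bonds change in the step `Clc1ccc([N:3]=[N+:5]=[N-:6])cc1.NC(=O)[CH:2]=[CH2:9]>>NC(=O)[C@H:2]1[N:6]=[N:5][N:3](c2ccc(Cl)cc2)[CH2:9]1`, and how does its barrier stand among the steps of its class? Two bonds have to be made, N3-C9 and N6-C2, and none breaks outright: N3-N5 drops to a single bond, and C9-C2 drops to a single bond. N6-N5 is drawn double on both sides of the arrow. As drawn, from left to right, this step is a 1,3-dipolar cycloaddition of an azide to an alkene. The azide is a chain of three nitrogens on a benzene ring. N3 is the nitrogen bonded to that ring, N5 is the central nitrogen with a formal positive charge, and N6 is the terminal nitrogen with a formal negative charge. The ring carries a chlorine para to N3. The alkene partner is acrylamide: C2 is the alkene carbon that bears one hydrogen and the primary amide group, and C9 is the terminal methylene carbon with two hydrogens. The new bond N3-C9 joins the nitrogen bearing the aryl group to the methylene end, and the new bond N6-C2 joins the terminal nitrogen to the carbon bearing the amide group. At the saddle point the reacting atoms form a ring of five atoms. The product is a five-membered ring of three nitrogens and two carbons, and it has no formal charges. In it N3 bears the aryl group, N5 and N6 share a double bond, C9 is a ring methylene group, and C2 is a stereocentre bearing the amide group and one hydrogen. Barriers from the separated molecules, in electronic energy, in the gas phase, on geometries optimised at B3LYP-D3(BJ)/def2-SVP. This step's barrier is 16.8 kcal/mol at B3LYP/def2-SVP and 10.1 kcal/mol at B3LYP-D3(BJ)/def2-SVP: it moves by -6.7 kcal/mol. In its class, 443 steps computed alike, the same change comes to -7.8 kcal/mol in the median and to between -9.4 kcal/mol and -6.3 kcal/mol in eight of ten: this step lies inside that span. In eight of ten or more of these steps the class's median, added to the barrier at B3LYP/def2-SVP, gave the barrier at B3LYP-D3(BJ)/def2-SVP to within 1.6 kcal/mol: on a next step of the class computed alike allow for that much. This step's own sum, 9.0 kcal/mol, misses its barrier at B3LYP-D3(BJ)/def2-SVP by 1.1 kcal/mol: within the allowance.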